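Read the structures first: `C1CC1/[CH:3]=[CH:1]/[CH:5]=[CH2:4].O=C[C:2](Cl)=[CH2:8]>>O=C[C@:2]1(Cl)[CH2:4][CH:5]=[CH:1][C@@H:3](C2CC2)[CH2:8]1`. A cyclopropyl ring sits on C3, at one end of the chain C3, C1, C5, C4, and C4 is a methylene end. In the other molecule, C2 carries a chlorine atom and a formyl group, and C8 is a methylene end.

Which bonds have to change? C4-C2 forms and C3-C8 forms, which closes a six-membered ring in the product. C1-C3, C4-C5 and C2-C8 each drop to a single bond, and C5-C1 rises to a double bond. The step drawn here, read from left to right, is a Diels-Alder reaction.

Where do the structures come from? The saddle point and the minima on both sides were optimised at B3LYP-D3(BJ)/def2-SVP in gas phase. At the saddle point the reacting atoms form a ring of six atoms, exo, with the carbonyl group s-cis. Every other level here is a single point on those structures. That leaves three questions: how high is the barrier at each level, how far apart do the two sides lie, and how far does each barrier stand from the value at the geometry's own level? Unless the sentence names something else, read every energy as electronic energy at B3LYP-D3(BJ)/def2-SVP in the gas phase and every barrier as measured from the separated molecules.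

How high is the saddle point? The optimised structures give a barrier that comes to 10.1 kcal/mol above the separated molecules, in electronic energy at B3LYP-D3(BJ)/def2-SVP in the gas phase. The first single point yields a barrier that comes to 21.2 kcal/mol above the separated molecules, in electronic energy at B3LYP/def2-SVP//B3LYP-D3(BJ)/def2-SVP in the gas phase. Another basis set yields a barrier that comes to 9.6 kcal/mol above the separated molecules, in electronic energy at B3LYP-D3(BJ)/6-31G(d)//B3LYP-D3(BJ)/def2-SVP in the gas phase. On that basis set, a second functional yields a barrier that comes to 12.5 kcal/mol above the separated molecules, in electronic energy at M06-2X/6-31G(d)//B3LYP-D3(BJ)/def2-SVP in the gas phase. With that functional, a further basis set yields a barrier that comes to 15.5 kcal/mol above the separated molecules, in electronic energy at M06-2X/def2-TZVP//B3LYP-D3(BJ)/def2-SVP in the gas phase. Keeping that basis set, a third functional yields a barrier that comes to 16.3 kcal/mol above the separated molecules, in electronic energy at ωB97M-V/def2-TZVP//B3LYP-D3(BJ)/def2-SVP in the gas phase.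

How far apart do the two sides lie? In the same order of levels, the calculation assigns the step a -44.7 kcal/mol reaction energy between the separate, relaxed molecules of the two sides, in electronic energy at B3LYP-D3(BJ)/def2-SVP in the gas phase, and then a -34.5 kcal/mol reaction energy between the separate, relaxed molecules of the two sides, in electronic energy at B3LYP/def2-SVP//B3LYP-D3(BJ)/def2-SVP in the gas phase. The next two levels assign it a -44.6 kcal/mol reaction energy between the separate, relaxed molecules of the two sides, in electronic energy at B3LYP-D3(BJ)/6-31G(d)//B3LYP-D3(BJ)/def2-SVP in the gas phase and a -50.8 kcal/mol reaction energy between the separate, relaxed molecules of the two sides, in electronic energy at M06-2X/6-31G(d)//B3LYP-D3(BJ)/def2-SVP in the gas phase. The last two assign it a -44.3 kcal/mol reaction energy between the separate, relaxed molecules of the two sides, in electronic energy at M06-2X/def2-TZVP//B3LYP-D3(BJ)/def2-SVP in the gas phase and a -46.9 kcal/mol reaction energy between the separate, relaxed molecules of the two sides, in electronic energy at ωB97M-V/def2-TZVP//B3LYP-D3(BJ)/def2-SVP in the gas phase.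

How far does each barrier stand from the geometry's own level? For the dispersion term on its own, at B3LYP-D3(BJ)/def2-SVP, in electronic energy, the D3(BJ) dispersion term lowers the barrier, counted from the separated molecules, by 11.1 kcal/mol. For the change of basis set, from B3LYP-D3(BJ)/def2-SVP to B3LYP-D3(BJ)/6-31G(d)//B3LYP-D3(BJ)/def2-SVP the barrier, counted from the separated molecules, moves by 0.5 kcal/mol: the two values count as about the same; both barriers are in electronic energy in the gas phase. Taking the next level in line, from B3LYP-D3(BJ)/def2-SVP to M06-2X/6-31G(d)//B3LYP-D3(BJ)/def2-SVP the barrier, counted from the separated molecules, rises by 2.4 kcal/mol; both barriers are in electronic energy in the gas phase. One level on, from B3LYP-D3(BJ)/def2-SVP to M06-2X/def2-TZVP//B3LYP-D3(BJ)/def2-SVP the barrier, counted from the separated molecules, rises by 5.4 kcal/mol; both barriers are in electronic energy in the gas phase. And for the last level, from B3LYP-D3(BJ)/def2-SVP to ωB97M-V/def2-TZVP//B3LYP-D3(BJ)/def2-SVP the barrier, counted from the separated molecules, rises by 6.2 kcal/mol; both barriers are in electronic energy in the gas phase.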